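`c1[c:4](nccc1C(O)=O)[NH:1][C:5](=[O:7])[C@H:6]([CH2:3]C1CCCC1)n1cnc(C(F)(F)F)c1`

On both sides of this step the bonds stay as drawn, and C6 keeps its configuration. The amide joins C4 of a pyridine ring, which carries a carboxylic acid, to the branched carbon C6, which bears an imidazole ring with a trifluoromethyl group and an arm through C3 to a cyclopentane ring: `c1[c:4](nccc1C(O)=O)[NH:1][C:5](=[O:7])[C@H:6]([CH2:3]C1CCCC1)n1cnc(C(F)(F)F)c1`

The motion is a turn about the carbon-nitrogen bond in an N-aryl amide. The moving part is C5-N1, with C5 the carbonyl carbon and N1 the amide nitrogen. The side of O7 is held by C4 at the start and by H1 at the end. Energies and coordinates stem from a neural network potential named OrbMol v2.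

The forecaster saw the drawing, the kind of step and a note on the starting form, and no number. It reasoned that turning C5-N1 broke the partial double bond of the amide, and that the start was the usual trans secondary amide, its ring almost coplanar and its ortho hydrogen in favourable contact with O7. It placed the barrier below that of a simple alkyl amide, since the nitrogen lone pair was shared with an electron-poor ring, made more accepting by the ring nitrogen and the acid, while the withdrawing imidazole at C6 offset this only in part. It also weighed the crowding at C6, which strained the start but hindered the passage of the ring, and noted that the gas phase offered nothing to stabilise the polar starting form. At the end it pictured H1 beside O7 and the ring facing the branched C6, where the clash forced a twist that lost conjugation and the ortho contact, with little new attraction in return. For the saddle point it took the lone pair as out of conjugation with the carbonyl and N1 as pyramidal, with C5-N1 stretched.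

The zero is the first minimum, in gas-phase electronic energy. The computation yields a climb of 16.1 kcal/mol to the saddle point. The barrier is that of one starting conformer. The second minimum sits 1.8 kcal/mol above the first, which leaves a barrier of 14.3 kcal/mol for the way back. OrbMol v2 aims to copy ωB97M-V in def2-TZVPD.

The geometry along the path can now be read. C5-N1 stands at 1.43 Å at the saddle point, against 1.36 Å at the start and 1.37 Å at the end. The torsion angle O7-C5-N1-H1 reads 95° at the transition state, against about 180° at the start and about 10° at the end. At the start the torsion angle O7-C5-N1-C4 is about 0°, at the transition state -55°, at the end about -175°. The total of the bond angles around N1 is 360° at the start, about 355° in the transition structure and 360° at the end. The group joined through C4-N1 turns as well, and a turn about C5-C6 comes with the motion. At the start the torsion N1-C5-C6-C3 is about 155°, at the transition state 61°, at the end about 175°. C5-C6 goes from 1.54 Å at the start to 1.52 Å at the transition state and to 1.54 Å at the end. Only one of the two ways over the top was computed.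

The forecast can now be set beside these results. For the barrier the guess was 15.0 kcal/mol, 1.1 kcal/mol too low. For end minus start the guess came to 4.5 kcal/mol, 2.7 kcal/mol too high. The forecast of 1.43 Å for the axis at the saddle point met the computed value.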